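Let us put the structure up, `C[C:3](O)([OH:7])[O:5][C:6](C)(O)[CH3:4]`, and begin where the forecaster began. On seeing the atoms that take part, the forecaster pictured a closed loop in which a hydroxyl hydrogen crosses to a methyl carbon while the skeleton comes apart around it. We can follow that on the drawing. O7 carries H7 and sits on C3. C3 is joined through the ether oxygen O5 to C6, and C6 carries the methyl carbon C4. Going round, we pass H7, O7, C3, O5, C6 and C4, and the reacting atoms form a ring of six at the transition state.

What has to happen is plain from the two sides of the equation, `C[C:3](O)([OH:7])[O:5][C:6](C)(O)[CH3:4]>>C[C:3](O)=[O:7].C[C:6](O)=[O:5].[CH4:4]`. O7-H7 breaks and C4-H7 forms, which gives methane. C6-C4 breaks and sets the methyl group free. C3-O5 breaks and parts the two carbon centres. C3-O7 rises to a double bond, and C6-O5 rises to a double bond as well. We end with `CC(=O)O` twice over and `C`.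

Now the reasoning toward the barrier. The forecaster reasoned that the carbon-carbon bond to the methyl group is an ordinary single bond with no polarisation to help it break. It reasoned further that handing a hydroxyl hydrogen to a saturated carbon should cost a good deal, and that a methyl group should leave unwillingly. On the other side, the forecaster thought that the extra hydroxyl groups on C3 and C6 would push electron density toward the growing carbonyl groups. It thought too that O5 could take up its carbonyl character while the methyl group departs. The forecaster concluded that the barrier should lie below what a plain homolysis would ask and yet stay high.

For the geometry, the forecaster expected C6-C4 to be strongly stretched at the saddle point. It expected O7-H7 to be stretched moderately, with the hydrogen roughly midway on its journey to C4. As to where the saddle point lies, the forecaster argued that breaking and making should be fairly balanced in a cyclic hydrogen transfer of this kind. It judged that a release of energy would pull the saddle point toward the reactant side, and that the reluctant methyl group would push it back. The forecaster concluded that the transition state would be central.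

Let us now take the optimised structures, beginning with the hydrogen. The hydroxyl bond starts with O7-H7 at 0.97 Å at the reactant end of the path, and at the saddle point we find O7-H7 at 1.24 Å at the transition state. On that distance, the forecast of 1.30 Å for O7-H7 came out 0.06 Å too long, which counts as a hit. The hydrogen's new partner is C4, and the calculation has C4-H7 at 1.39 Å.

Next the methyl group. The reactant has C6-C4 at 1.53 Å at the reactant end of the path, and the saddle point has C6-C4 at 2.16 Å at the transition state. The forecast of 2.15 Å for C6-C4 came out 0.01 Å too short, which counts as a hit. The remaining bond of the ring that has to part is the one to the ether oxygen, where we see C3-O5 at 1.64 Å.

How far has each bond come? A word on the measure: bond orders are Wiberg bond orders in the IAO basis and charges are IAO charges, at B3LYP-D3(BJ)/def2-SVP. For the hydrogen transfer, O7-H7 has made 50% of its change in bond order at the transition state, and C4-H7 has made 42% of its change in bond order. For the skeleton, C6-C4 has made 61% of its change in bond order, and C3-O5 has made 38% of its change in bond order. Over the set, the four forming and breaking bonds have made 47% of their change in bond order on average. Concerning the place of the saddle point along the path, the blind forecast that the transition state would be central holds: this is a central transition state.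

That leaves the height of the climb. Our convention for energies: barriers are counted from the minimum at the reactant end of the path; unless something else is named they are given in electronic energy, in the gas phase, at M06-2X/def2-TZVP//B3LYP-D3(BJ)/def2-SVP. The computed path shows a barrier in electronic energy above the minimum at the reactant end of the path at M06-2X/def2-TZVP//B3LYP-D3(BJ)/def2-SVP in the gas phase that comes to 63.4 kcal/mol. For this height, the blind forecast of 54.0 kcal/mol for the barrier in electronic energy above the minimum at the reactant end of the path at M06-2X/def2-TZVP//B3LYP-D3(BJ)/def2-SVP in the gas phase came out 9.4 kcal/mol too low.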